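`[CH:2]#[N+:4][CH2-:5].FC(F)(F)[C:1]1=[CH:3]CCCC1`

Four cyclohexenes that differ in one group on C1 add to the same partner: how high is each barrier, and which computed quantity goes along with it?

In the alkene `FC(F)(F)[C:1]1=[CH:3]CCCC1`, the double bond joins C1 and C3. C1 bears the trifluoromethyl group, and C3 bears one hydrogen and no group. Each of the two is also tied to a methylene group of the cyclohexene ring. The partner in all four members is `[CH:2]#[N+:4][CH2-:5]`: C2 carries one hydrogen and a triple bond to the positively charged N4, and N4 is bonded to C5, a methylene end with a formal negative charge. The whole step as drawn is `[CH:2]#[N+:4][CH2-:5].FC(F)(F)[C:1]1=[CH:3]CCCC1>>FC(F)(F)[C@@:1]12CCCC[C@@H:3]1[CH:2]=[N:4][CH2:5]2`. Two bonds form: C2-C3 and C5-C1. C3-C1 drops to a single bond, and C2-N4 drops to a double bond. The product `FC(F)(F)[C@@:1]12CCCC[C@@H:3]1[CH:2]=[N:4][CH2:5]2` holds a five-membered ring with a carbon-nitrogen double bond, fused to a six-membered ring. In that product C1 has four bonds to heavy atoms and no hydrogen, and C3 keeps its hydrogen.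

Only the group on C1 changes from member to member. The alkenes are `FC(F)(F)[C:1]1=[CH:3]CCCC1`, `COC(=O)O[C:1]1=[CH:3]CCCC1`, `CC[C:1]1=[CH:3]CCCC1` and `FC(F)[C:1]1=[CH:3]CCCC1`, with the trifluoromethyl, methoxycarbonyloxy, ethyl and difluoromethyl groups in that order. Three of these groups join C1 through a carbon atom, and the methoxycarbonyloxy group joins it through an oxygen atom. Behind that oxygen stands a carbonyl carbon that bears a second oxygen with a methyl group. Among the carbon-bound groups, the attached carbon carries three fluorines in the trifluoromethyl group and two in the difluoromethyl group, while in the ethyl group it is a methylene. Each group stands directly on C1, the atom that takes up C5, and one atom away from C3, the atom that takes up C2.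

From the structures alone, the forecaster reasoned that the partner would be electron-rich, with its filled orbital meeting the empty orbital of the alkene. Anything on C1 that drained electron density from the double bond should ease the addition, and anything that pushed density in should hamper it. The forecaster judged that the trifluoromethyl group would pull hardest and would give the lowest barrier. The difluoromethyl group should do the same less strongly, with one fluorine fewer, and should come next. The forecaster argued that the methoxycarbonyloxy group would push only weakly into the double bond, since its carbonyl should siphon away much of the donation from the oxygen. The forecaster also thought that this oxygen would withdraw density inductively. The ethyl group was thought to be a plain weak donor with nothing to offset it, and it was expected to add electron density at the carbon that C5 attacks. The forecaster judged that the methoxycarbonyloxy member would lie below the ethyl member, and that the ethyl member would lie highest of all.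

How high are the barriers? For the energies, the level is ωB97M-V/def2-TZVP//B3LYP-D3(BJ)/def2-SVP in the gas phase, the energies are given in electronic energy and a barrier is counted from the separated molecules, unless something else is named. Concerning the sequence, the blind forecast that the barriers would rise in the order the trifluoromethyl member, the difluoromethyl member, the methoxycarbonyloxy member and the ethyl member holds as far as the calculation tells them apart: in rising order of the barrier in electronic energy above the separated molecules at ωB97M-V/def2-TZVP//B3LYP-D3(BJ)/def2-SVP in the gas phase: the trifluoromethyl member, 8.5 kcal/mol; the difluoromethyl member, 10.3 kcal/mol; the methoxycarbonyloxy member, 12.3 kcal/mol, and the ethyl member, 13.1 kcal/mol, about the same. Across the four members the calculation spans a range of 4.6 kcal/mol between the lowest and the highest value of the barrier in electronic energy above the separated molecules at ωB97M-V/def2-TZVP//B3LYP-D3(BJ)/def2-SVP in the gas phase in the series. Beside it stands a range of 4.6 kcal/mol between the lowest and the highest value of the barrier in electronic energy above the separated molecules at B3LYP-D3(BJ)/def2-SVP in the gas phase in the series.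

For what comes next, the bond orders are of Wiberg's kind, in the IAO basis and the charges are IAO charges, at B3LYP-D3(BJ)/def2-SVP. How far have the two new bonds come at the transition state? The transition state is early in all four members. C2-C3 has covered 28% of the way to its product bond order at the transition state of the trifluoromethyl member, and C5-C1 has covered 23% of the way to its product bond order. Turning to the oxygen-bound group, C2-C3 has covered 28% of the way to its product bond order at the transition state of the methoxycarbonyloxy member, and C5-C1 has covered 26% of the way to its product bond order. C2-C3 and C5-C1 are about equally far along at the transition state of the methoxycarbonyloxy member. With the ethyl group on C1, C2-C3 has covered 27% of the way to its product bond order at the transition state of the ethyl member, and C5-C1 has covered 28% of the way to its product bond order. C5-C1 and C2-C3 are about equally far along at the transition state of the ethyl member. With the difluoromethyl group on C1, C2-C3 has covered 28% of the way to its product bond order at the transition state of the difluoromethyl member, and C5-C1 has covered 25% of the way to its product bond order. At the transition state of the difluoromethyl member, C2-C3 and C5-C1 are about equally far along.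

Now the reaction energies. The calculation gives a reaction energy for the trifluoromethyl member of -75.3 kcal/mol in electronic energy between the separate, relaxed molecules of the two sides at ωB97M-V/def2-TZVP//B3LYP-D3(BJ)/def2-SVP in the gas phase. Next comes a reaction energy for the methoxycarbonyloxy member of -76.2 kcal/mol in electronic energy between the separate, relaxed molecules of the two sides at ωB97M-V/def2-TZVP//B3LYP-D3(BJ)/def2-SVP in the gas phase. Then stands a reaction energy for the ethyl member of -73.2 kcal/mol in electronic energy between the separate, relaxed molecules of the two sides at ωB97M-V/def2-TZVP//B3LYP-D3(BJ)/def2-SVP in the gas phase. The fourth alkene gives a reaction energy for the difluoromethyl member of -74.4 kcal/mol in electronic energy between the separate, relaxed molecules of the two sides at ωB97M-V/def2-TZVP//B3LYP-D3(BJ)/def2-SVP in the gas phase. Does the reaction energy go along with the barrier here?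

Among the four members, in two of the three pairs that differ in both, the lower barrier in electronic energy above the separated molecules at ωB97M-V/def2-TZVP//B3LYP-D3(BJ)/def2-SVP in the gas phase goes with the lower reaction energy between the separate, relaxed molecules of the two sides, in the other one with the higher: the two do not go one way together; in two further pairs the barrier differs though the reaction energy does not.

The remaining quantity is the charge on C1, the atom that carries the varied group. In rising order of the charge on C1 at the transition state: the trifluoromethyl member, -0.11 e; the difluoromethyl member, -0.08 e; the ethyl member, -0.02 e; the methoxycarbonyloxy member, 0.13 e. Does the charge on C1 at the transition state go along with the barrier here?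

Among the four members, in every pair that differs in both, the lower barrier in electronic energy above the separated molecules at ωB97M-V/def2-TZVP//B3LYP-D3(BJ)/def2-SVP in the gas phase goes with the more negative charge on C1 at the transition state.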